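The reactant `C[CH2:4][C:3](=[O:8])NC` is a secondary amide. Its carbonyl carbon C3 carries three neighbours: the oxygen O8, a nitrogen that bears a methyl group and a hydrogen, and the methylene carbon C4 of an ethyl group. In the product `C[CH2:4][O+:8]=[C-:3]NC` the ethyl group sits on oxygen, and C3 keeps only the nitrogen and O8 as neighbours; it is drawn with a negative formal charge, O8 with a positive one. Written with labels, the step is `CN[C:3](=[O:8])[CH2:4]C>>CN[C-:3]=[O+:8][CH2:4]C`. The C4-C3 bond breaks and the C4-O8 bond forms. C4, C3 and O8 are the three reacting atoms, so the transition state holds them in a three-membered ring, with C4 passing across the carbon-oxygen bond.

What would one expect from these structures alone? The forecaster reasoned that the nitrogen and oxygen lone pairs should steady the carbene-like C3 of the product. It reasoned that strong bonds of the amide would nevertheless be traded for weaker ones, so the step should cost a great deal of energy. The reverse shift of the alkyl group was also expected to need a climb of its own, and the forecaster concluded that the forward barrier should be the combination of these two costs. On the sequence, the forecaster argued that O8 could not take a new partner until the pi system had shifted (probably a mistaken premise, since a carbonyl oxygen can bond through a lone pair), so C4 should let go of C3 ahead of settling on O8. The forecaster thought that the transition state should look like the product and therefore lie late. The bridging motion of the ethyl group was expected to be continuous, without a resting place for a free ethyl fragment, so a path in one stage was guessed.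

Two conventions are needed to follow the path: charges are IAO charges and bond orders are Wiberg bond orders in the IAO basis, and unless something else is named, an energy here is an electronic energy at B3LYP-D3(BJ)/def2-SVP in the gas phase, and a barrier is counted from the minimum at the reactant end of the path.

On the way up, the thing to look at is the position of C4 between its two partners. The calculation gives that at 27% of the stretch of the path in which the bonds change the electronic energy at B3LYP-D3(BJ)/def2-SVP in the gas phase is 102.1 kcal/mol above the minimum at the reactant end of the path, with C4-O8 at 1.89 Å (bond order 0.27), C4-C3 at 1.86 Å (0.66). Where on this stretch does the top lie? According to the calculation, the transition state lies at 39% of the stretch of the path in which the bonds change, and the blind forecast that the transition state would be late does not hold: judged by how far the bond changes have come, the transition state is central. The height of that top is found as a 105.0 kcal/mol barrier in electronic energy above the minimum at the reactant end of the path at B3LYP-D3(BJ)/def2-SVP in the gas phase. A single-point energy on the same geometries gives a 102.4 kcal/mol barrier in electronic energy above the minimum at the reactant end of the path at ωB97M-V/def2-TZVP//B3LYP-D3(BJ)/def2-SVP in the gas phase. On the height, the blind forecast of 78.0 kcal/mol for the barrier in electronic energy above the minimum at the reactant end of the path at B3LYP-D3(BJ)/def2-SVP in the gas phase came out 27.0 kcal/mol too low.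

Do the two bonds of C4 change one by one? The calculation finds that C4-C3 is half changed at 39% of the stretch of the path in which the bonds change, and that C4-O8 is half changed at 43% of that stretch. On the sequence: the blind forecast that C4-C3 would change before C4-O8 along the path stays open: the calculation does not settle it.

Beyond the top, the same two distances of C4 are the ones to watch on the product side. There the calculation gives that at 72% of the stretch of the path in which the bonds change the electronic energy at B3LYP-D3(BJ)/def2-SVP in the gas phase is 89.8 kcal/mol above the minimum at the reactant end of the path, with C4-O8 at 1.63 Å (bond order 0.78), C4-C3 at 2.02 Å (0.14). As for the shape of the whole path, the blind forecast that the path would run in one stage holds: the path runs in one stage.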